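Start with what stands on the atoms that react. In the nitrile sulfide `N#CC[C:7]#[N+:1][S-:8]`, C7 carries a methylene group that bears the cyano group, and a triple bond joins C7 to N1. N1 holds the formal positive charge, and S8, bonded to N1, holds the formal negative one. In the imine `C/[CH:4]=[N:3]/c1ccc(Cl)cc1`, C4 carries a methyl group and a hydrogen, and a double bond joins it to N3, which bears a benzene ring with chlorine para to N3.

The product `C[C@@H:4]1[C:7](CC#N)=[N:1][S:8][N:3]1c1ccc(Cl)cc1` holds a five-membered ring. C7-C4 and S8-N3 are the two new bonds: C7 and S8 are the two ends of the chain C7, N1, S8, and C4 and N3 are the two atoms of the imine double bond. In the drawn product, C7-N1 is a double bond and C4-N3 a single bond, while C4 still carries its methyl group, N3 its aryl ring and C7 its methylene group with the cyano group.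

As drawn, from left to right, this step is a 1,3-dipolar cycloaddition of a nitrile sulfide to an imine. This way round is computed here as a rival to the other one; whether partners of these two kinds take it in an experiment is not said here.

The drawings leave three things open: the height of the barrier, the place of the transition state, and the order in which the two new bonds appear. Throughout, bond orders are Wiberg bond orders in the IAO basis and charges are IAO charges. For the path, what follows is electronic energy at B3LYP-D3(BJ)/def2-SVP in the gas phase wherever nothing else is named, with each barrier counted from the complex of the two partners.

The pairs to watch are C7 with C4 and S8 with N3. At 24% of the stretch of the path in which the bonds change the electronic energy at B3LYP-D3(BJ)/def2-SVP in the gas phase is 18.9 kcal/mol above the complex of the two partners, with C7-C4 at 2.17 Å (bond order 0.28), S8-N3 at 2.78 Å (0.17).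

Where does the transition state lie? The transition state comes at 29% of the stretch of the path in which the bonds change.

How high does it stand? The calculation gives a barrier in electronic energy above the complex of the two partners at B3LYP-D3(BJ)/def2-SVP in the gas phase that comes to 19.2 kcal/mol, and beside it stands a barrier in electronic energy above the complex of the two partners at ωB97M-V/def2-TZVP//B3LYP-D3(BJ)/def2-SVP in the gas phase that comes to 23.7 kcal/mol.

How far have the bond changes come at that saddle point? Judged by how far the bond changes have come at the transition state, 31% on average (under 40% early, over 60% late), the transition state is early; the per cent of the stretch says where it lies on the way, which is another measure.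

Which of the two new bonds has come further there? At the transition state, S8-N3 is less advanced than C7-C4.

Do the two new bonds change together or one after the other? Along the path C7-C4 changes before S8-N3. The path runs in one stage.

The atoms to look at now are S8 and N3, where the ring closes. At 99% of the stretch of the path in which the bonds change the electronic energy at B3LYP-D3(BJ)/def2-SVP in the gas phase is 13.2 kcal/mol below the complex of the two partners, with C7-C4 at 1.53 Å (bond order 0.96), S8-N3 at 1.97 Å (0.82). The point at 99% of that stretch is not the path's end: its energy stands 5.9 kcal/mol above the minimum at the product end of the path. For the whole step the calculation finds a reaction energy of -19.1 kcal/mol in electronic energy between the minima at the two ends of the path at B3LYP-D3(BJ)/def2-SVP in the gas phase. With the geometries unchanged, a better level, ωB97M-V/def2-TZVP, gives this step a reaction energy of -31.0 kcal/mol.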